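The ring in which the bonds change holds six reacting atoms at the saddle point, and the drawn reaction shows which ones: `C=C/C=C/[c:7]1o[cH:5][cH:1][cH:6]1.CCC[CH:9]=[O:3]>>C=C/C=C/[C@:7]12O[C@H:5]([CH:1]=[CH:6]1)[C@H:9](CCC)[O:3]2`. As drawn, from left to right, this step is a hetero-Diels-Alder reaction of a diene with a heterodienophile. At the saddle point that ring runs through C5, C1, C6, C7, O3 and C9.

One partner is a five-membered ring with one oxygen in it. C5 and C7 are the two carbons bonded to that oxygen, and C7 carries the four-carbon chain with its two double bonds. The other partner is an aldehyde, with C9 as its carbonyl carbon, O3 as its oxygen and a propyl group on C9. Two bonds form: C5-C9 and C7-O3. C9-O3 drops to a single bond, C5-C1 and C6-C7 drop to single bonds, and C1-C6 rises to a double bond. The saddle point in this calculation is the endo one, with propyl as the reference group. It and the minima on both sides were optimised at B3LYP-D3(BJ)/def2-SVP, and every other level here is a single point on those geometries.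

Before I plan around a barrier, I want to ask two things. How high is it, and what number does each level give? The level is B3LYP-D3(BJ)/def2-SVP in the gas phase, the energies are given in electronic energy and a barrier is counted from the separated molecules, unless something else is named. The step faces a barrier of 26.0 kcal/mol at B3LYP-D3(BJ)/def2-SVP in the gas phase, in electronic energy, above the separated molecules. Next in line is the level that bears the same name minus its dispersion term. A single point there gives a barrier of 33.4 kcal/mol at B3LYP/def2-SVP//B3LYP-D3(BJ)/def2-SVP in the gas phase, in electronic energy, above the separated molecules. Then comes a different functional with a different basis set. That single point gives a barrier of 26.4 kcal/mol at ωB97M-V/def2-TZVP//B3LYP-D3(BJ)/def2-SVP in the gas phase, in electronic energy, above the separated molecules.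

Now the product side of the step. The calculation arrives at a 13.7 kcal/mol reaction energy at B3LYP-D3(BJ)/def2-SVP in the gas phase, in electronic energy, between the separate, relaxed molecules of the two sides. In the same order of levels, next stands a 21.0 kcal/mol reaction energy at B3LYP/def2-SVP//B3LYP-D3(BJ)/def2-SVP in the gas phase, in electronic energy, between the separate, relaxed molecules of the two sides, and then a 6.0 kcal/mol reaction energy at ωB97M-V/def2-TZVP//B3LYP-D3(BJ)/def2-SVP in the gas phase, in electronic energy, between the separate, relaxed molecules of the two sides.

How far does the barrier sit from the value at the geometry's own level? The dispersion term comes up for a look before anything else. At B3LYP-D3(BJ)/def2-SVP, in electronic energy, the D3(BJ) dispersion term lowers the barrier, counted from the separated molecules, by 7.4 kcal/mol. Finally, set against B3LYP-D3(BJ)/def2-SVP, ωB97M-V/def2-TZVP//B3LYP-D3(BJ)/def2-SVP moves the barrier, counted from the separated molecules, by 0.4 kcal/mol: the two values count as about the same; both barriers are in electronic energy in the gas phase.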